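Start with the drawing: `COc1ccc(/[C:5](C)=[S+:9]/[O-:7])cc1.FC(F)(F)[C:2]#[CH:8]>>COc1ccc([C@:5]2(C)[S:9][O:7][CH:8]=[C:2]2C(F)(F)F)cc1`. C5 carries a methyl group and a para-methoxyphenyl ring, and it is double-bonded to S9, which bears O7. On the alkyne, C2 carries the trifluoromethyl group and C8 carries a hydrogen. As drawn, from left to right, this step is a 1,3-dipolar cycloaddition of a sulfine (a thiocarbonyl oxide) to an alkyne. In the same step C5-C2 forms and O7-C8 forms, while C5-S9 drops to a single bond and C2-C8 drops to a double bond. The product ring has five atoms: C5, S9, O7, C8 and C2.

The forecaster reasoned that the carbon end of the sulfine would be nucleophilic and that the methoxyphenyl ring would amplify this, but was probably mistaken, as a sulfine's nucleophilic end is usually the oxygen. It reasoned that the trifluoromethyl group should drain the triple bond and make C2 the site a nucleophile attacks, but probably mistook the site, which in this alkyne is usually the terminal carbon, C8. On its own premises, the forecaster expected the pairing of C5 with C2 to keep the barrier down. The forecaster thought that the aryl and methyl groups pressed against the trifluoromethyl group would work against this. The loss of conjugation between sulfine and aryl ring should work against it too. For the whole step, the forecaster reasoned that giving up an alkyne pi bond and the carbon-sulfur pi bond for two new single bonds would make the reaction exothermic. The quenched charge separation of the sulfine should add to that. The forecaster thought that the weak sulfur-oxygen single bond and the quaternary center would temper this.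

Now to the energies: barriers are counted from the separated molecules; unless something else is named they are given in electronic energy, in the gas phase, at ωB97M-V/def2-TZVP//B3LYP-D3(BJ)/def2-SVP. The calculation finds a barrier in electronic energy above the separated molecules at ωB97M-V/def2-TZVP//B3LYP-D3(BJ)/def2-SVP in the gas phase that comes to 16.2 kcal/mol. On the barrier: the blind forecast of 17.0 kcal/mol for the barrier in electronic energy above the separated molecules at ωB97M-V/def2-TZVP//B3LYP-D3(BJ)/def2-SVP in the gas phase was 0.8 kcal/mol too high, which counts as a hit.

The same saddle point also has a barrier in electronic energy above the complex of the two partners at ωB97M-V/def2-TZVP//B3LYP-D3(BJ)/def2-SVP in the gas phase that comes to 23.0 kcal/mol. Counted from the complex of the two partners the barrier in electronic energy at B3LYP-D3(BJ)/def2-SVP in the gas phase is 10.0 kcal/mol higher than counted from the separated molecules. The depth of the complex is no sharp number here: in a double-zeta basis close partners borrow each other's basis functions, and that lowers both the complex and the transition state by a few kcal/mol against the separated molecules.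

Next comes the method, with the geometries kept the same. The barrier in electronic energy above the separated molecules in the gas phase, always with the saddle point and the minima on both sides as optimised at B3LYP-D3(BJ)/def2-SVP, comes to 5.7 kcal/mol at B3LYP-D3(BJ)/def2-SVP, 15.1 kcal/mol at B3LYP-D3(BJ)/def2-TZVP, 9.3 kcal/mol at M06-2X/6-31G(d), 19.9 kcal/mol at ωB97X-D/def2-TZVP and 16.2 kcal/mol at ωB97M-V/def2-TZVP. Set against the geometry's own number, going from B3LYP-D3(BJ)/def2-SVP to B3LYP-D3(BJ)/def2-TZVP//B3LYP-D3(BJ)/def2-SVP, in electronic energy in the gas phase, raises the barrier, counted from the separated molecules, by 9.4 kcal/mol. Likewise, going from B3LYP-D3(BJ)/def2-SVP to M06-2X/6-31G(d)//B3LYP-D3(BJ)/def2-SVP, in electronic energy in the gas phase, raises the barrier, counted from the separated molecules, by 3.6 kcal/mol. In the same way, going from B3LYP-D3(BJ)/def2-SVP to ωB97X-D/def2-TZVP//B3LYP-D3(BJ)/def2-SVP, in electronic energy in the gas phase, raises the barrier, counted from the separated molecules, by 14.2 kcal/mol.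

That leaves the product. The step ends with a -47.3 kcal/mol reaction energy in electronic energy between the minima at the two ends of the path at ωB97M-V/def2-TZVP//B3LYP-D3(BJ)/def2-SVP in the gas phase. The same path also has a -54.2 kcal/mol reaction energy in electronic energy between the minima at the two ends of the path at B3LYP-D3(BJ)/def2-SVP in the gas phase. The step also shows a -54.1 kcal/mol reaction energy in electronic energy between the separate, relaxed molecules of the two sides at ωB97M-V/def2-TZVP//B3LYP-D3(BJ)/def2-SVP in the gas phase. The blind forecast of -40.0 kcal/mol for the reaction energy in electronic energy between the separate, relaxed molecules of the two sides at ωB97M-V/def2-TZVP//B3LYP-D3(BJ)/def2-SVP in the gas phase was 14.1 kcal/mol too high.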